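`CC(C)(C)O[C:1]1=[CH:9][C:2](=[O:7])[C:5](=[O:4])[N:8]1C`

A methyl group stands on N8 and a tert-butoxy group on C1, the ring neighbour of N8, in the five-membered ring of `CC(C)(C)O[C:1]1=[CH:9][C:2](=[O:7])[C:5](=[O:4])[N:8]1C`. C5 and C2, adjacent in that ring, each carry a carbonyl oxygen, O4 on C5 and O7 on C2. C9, between C2 and C1, carries one hydrogen and shares the ring's carbon-carbon double bond with C1.

What is drawn to happen? The step reads `CC(C)(C)O[C:1]1=[CH:9][C:2](=[O:7])[C:5](=[O:4])[N:8]1C>>CC(C)(C)O/[C:1](=[N:8]\C)[CH:9]=[C:2]=[O:7].[C-:5]#[O+:4]`.

The step drawn here, read from left to right, is a loss of carbon monoxide from a pyrrole-2,3-dione to an imidoylketene.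

Which bonds are lost? N8-C5 and C5-C2 break. These are the two ring bonds at C5: the ring opens, C5-O4 rises to a triple bond, and C5 with O4 makes up the free molecule `[C-]#[O+]`.

What is new in the open chain `C/[N:8]=[C:1](/[CH:9]=[C:2]=[O:7])OC(C)(C)C`? N8-C1 rises to a double bond, and N8 now has two neighbours, its methyl carbon and C1. C9-C1 drops to a single bond. C2-C9 rises to a double bond, and C2 now has C9 and O7 as its two neighbours, the ketene end of the chain.

Both barriers count from the reactant at its lowest located minimum, at B3LYP-D3(BJ)/def2-SVP in the gas phase, with geometries and harmonic frequencies of that level; in this class one molecule passes through the saddle point.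

Vibrations keep half a quantum each even at absolute zero: the zero-point energy; its change on the way to the saddle point goes into the barrier.

This step has an electronic barrier of 47.0 kcal/mol; with zero-point energy it stands at 43.4 kcal/mol: a correction of -3.6 kcal/mol.

Four in five of 220 counted steps of the class show a correction from -3.7 kcal/mol to -3.2 kcal/mol, median -3.5 kcal/mol; this step's correction lies inside that range.

For a further step of the class: its electronic barrier less 3.5 kcal/mol, margin 0.3 kcal/mol: enough in at least four of five counted steps.

47.0 kcal/mol less 3.5 kcal/mol leaves 43.5 kcal/mol; computed: 43.4 kcal/mol; the gap, 0.1 kcal/mol, lies inside the margin.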